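`C/[C:3](=[N:9]\c1ccccc1)[N-:6][N+:5]#[C:1]c1ccncc1`

How close has N9 come to C1 when the top of the climb is reached? The step as drawn is `C/[C:3](=[N:9]\c1ccccc1)[N-:6][N+:5]#[C:1]c1ccncc1>>C[c:3]1[n:9](-c2ccccc2)[c:1](-c2ccncc2)[n:5][n:6]1`. As drawn, from left to right, this step is a ring closure of an N-imidoyl nitrile imine to a 4H-1,2,4-triazole.

Start with the left side. C3 carries a methyl group and is double-bonded to N9, which carries a phenyl ring. C3 is also bonded to N6, the nitrogen with the negative charge. N6 is bonded to N5, which has the positive charge and is triple-bonded to C1, and C1 carries the pyridine ring. One new bond forms, C1-N9, and the drawing shows no bond that breaks. The product `Cc1nnc(-c2ccncc2)n1-c1ccccc1` holds a five-membered ring of two carbons and three nitrogens.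

By bond order is meant the Wiberg bond order in the IAO basis, by charge the IAO charge, at B3LYP-D3(BJ)/def2-SVP. Three questions are open. How far has C1-N9 come at the transition state? Have its neighbours, the triple bond C1-N5, the double bond C3-N9 and the single bond N6-C3, moved by then? And what happens to the charges on the two atoms that are joining?

The optimised saddle point has a C1-N9 distance of 2.49 Å at the transition state, and the finished ring has a C1-N9 distance of 1.39 Å at the product end of the path. In bond order, the saddle point shows C1-N9 with a bond order of 0.16 at the transition state, and C1-N9 stands at 10% of its change in bond order. Its neighbours in the chain stand as C1-N5 with a bond order of 2.20, C3-N9 with a bond order of 1.67 and N6-C3 with a bond order of 1.15. This is an early transition state.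

Now the two joining atoms. The calculation has N9 with a charge of -0.35 e at the reactant end of the path, then N9 with a charge of -0.33 e at the transition state. At the other end of the new bond there is C1 with a charge of 0.09 e at the reactant end of the path, then C1 with a charge of 0.14 e at the transition state.

How high is the climb to this saddle point, and where does the step end? The level is B3LYP-D3(BJ)/def2-TZVP//B3LYP-D3(BJ)/def2-SVP in the gas phase, the energies are given in electronic energy and a barrier is counted from the minimum at the reactant end of the path, unless something else is named. The climb comes out as a barrier of 4.0 kcal/mol above the minimum at the reactant end of the path, in electronic energy at B3LYP-D3(BJ)/def2-TZVP//B3LYP-D3(BJ)/def2-SVP in the gas phase. Does a continuum medium move that figure? At B3LYP-D3(BJ)/def2-SVP, in electronic energy, the SMD (solvation model based on density) continuum model of acetonitrile in place of the gas phase raises the barrier, counted from the minimum at the reactant end of the path, by 1.1 kcal/mol. The step ends with a -50.6 kcal/mol reaction energy between the minima at the two ends of the path, in electronic energy at B3LYP-D3(BJ)/def2-TZVP//B3LYP-D3(BJ)/def2-SVP in the gas phase. On the same geometries the more reliable ωB97M-V/def2-TZVP gives this step a reaction energy of -60.8 kcal/mol.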